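Bonds to make, read from `FC(F)(F)[C:8]([CH:6]=[CH2:9])=[O:5].C/[CH:1]=[CH:3]\c1ccco1>>C[C@@H:1]1[O:5][C:8](C(F)(F)F)=[CH:6][CH2:9][C@@H:3]1c1ccco1`: C9-C3 and O5-C1, both new. Nothing is drawn as broken outright, but other bonds change as drawn: C9-C6 drops to a single bond, C8-O5 drops to a single bond, C3-C1 drops to a single bond, and C6-C8 rises to a double bond.

Keep track of who is who. In the first molecule the chain runs O5, C8, C6, C9, with the trifluoromethyl group on C8 and C9 as the methylene end. In the second molecule, C1 carries the methyl group and C3 carries the furan ring. So the methylene end ties to the carbon with the furan ring, and the oxygen ties to the carbon with the methyl group. Counted round as O5, C1, C3, C9, C6, C8, the new ring of the product has six members, and the furan ring comes through as drawn.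

The step drawn here, read from left to right, is a hetero-Diels-Alder reaction of a heterodiene with an alkene.

The saddle point and the minima on both sides were optimised at B3LYP-D3(BJ)/def2-SVP in gas phase. Every other level here is a single point on those geometries. At the saddle point the reacting atoms form a ring of six atoms, and the shape is endo.

Open questions for later me: how high is the saddle point above the separated molecules, and how far does that number differ once the basis set is swapped, or the functional and basis set both?

What follows is electronic energy at B3LYP-D3(BJ)/def2-SVP in the gas phase, with each barrier counted from the separated molecules, wherever nothing else is named. The calculation has a 13.5 kcal/mol barrier in electronic energy above the separated molecules at B3LYP-D3(BJ)/def2-SVP in the gas phase. For the two ends of the step, it arrives at a reaction energy that comes to -33.2 kcal/mol in electronic energy between the separate, relaxed molecules of the two sides at B3LYP-D3(BJ)/def2-SVP in the gas phase.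

Now stay with the same functional and swap the basis set. Here, on the same geometries, the calculation yields a 13.0 kcal/mol barrier in electronic energy above the separated molecules at B3LYP-D3(BJ)/6-31G(d)//B3LYP-D3(BJ)/def2-SVP in the gas phase. The two ends of the step are separated by a reaction energy that comes to -32.8 kcal/mol in electronic energy between the separate, relaxed molecules of the two sides at B3LYP-D3(BJ)/6-31G(d)//B3LYP-D3(BJ)/def2-SVP in the gas phase. Set against B3LYP-D3(BJ)/def2-SVP, B3LYP-D3(BJ)/6-31G(d)//B3LYP-D3(BJ)/def2-SVP moves the barrier, counted from the separated molecules, by 0.5 kcal/mol: the two values count as about the same; both barriers are in electronic energy in the gas phase.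

Last, swap the functional and the basis set at once. On the same geometries again, the calculation yields a 20.0 kcal/mol barrier in electronic energy above the separated molecules at ωB97X-D/6-311+G(d,p)//B3LYP-D3(BJ)/def2-SVP in the gas phase. Between the two ends of the step stands a reaction energy that comes to -34.3 kcal/mol in electronic energy between the separate, relaxed molecules of the two sides at ωB97X-D/6-311+G(d,p)//B3LYP-D3(BJ)/def2-SVP in the gas phase. Set against B3LYP-D3(BJ)/def2-SVP, ωB97X-D/6-311+G(d,p)//B3LYP-D3(BJ)/def2-SVP raises the barrier, counted from the separated molecules, by 6.5 kcal/mol; both barriers are in electronic energy in the gas phase.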